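On seeing `CC(=O)CCC(N)O` set beside `C=CC(N)O` and `CC=O`, the forecaster thought of a four-centre fragmentation. The labelled reaction is `C[C:1](=O)[CH2:2][CH2:3]C(N)O>>NC(O)[CH:3]=[CH2:2].C[CH:1]=O`. Read off the drawn structures, C1 is the carbonyl carbon of the ketone, C2 is the methylene carbon next to it, and C3 is the following carbon, which carries H3 and the carbon with the amino and hydroxyl groups. Between reactant and products, C2-C1 breaks, C3-H3 breaks, C1-H3 forms, and C3-C2 rises to a double bond. The reacting atoms form a ring of four atoms at the transition state.

The forecaster reasoned that a ring of this size would be an unfavourable frame for the reorganisation of the electrons. It reasoned that the products would lie above the reactant and that the back reaction would itself be strongly impeded. The forecaster concluded that the barrier should stand above the reaction energy by a wide margin. The forecaster thought the acyl group a somewhat better departing fragment than a plain alkyl group, since its carbonyl should stabilise the developing character on C1. The carbon with the amino and hydroxyl groups was expected to help only mildly. The barrier was accordingly expected to be very high for a closed-shell molecule, though tempered somewhat by the acyl group.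

For the geometry, the forecaster pictured C2-C1 as largely cleaved at the saddle point, with the acyl fragment swung toward H3. That bond should therefore be stretched well beyond an ordinary single bond. H3 was expected to sit between C3 and C1, still further from C1 than in the finished aldehyde. The forecaster judged the transition state to be late, since the heavy-atom bond should be extensively cleaved and the C2 and C3 unit should already look like the alkene.

The RGD1 data set reports no path followed from this saddle point at a DFT level; it assigned the saddle point to this reaction with a trained classifier. The saddle point and the energies are the set's: electronic energies at B3LYP-D3/TZVP in the gas phase, each side as the set optimised it, each molecule on its own. Ours, at B3LYP-D3(BJ)/def2-SVP on the set's geometries, are the bond orders (Wiberg, IAO basis) and the IAO charges.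

The geometry of the four-membered ring of reacting atoms comes before any energy. For the new bond to hydrogen, the optimised saddle point has C1-H3 at 1.21 Å at the transition state. On this distance, the forecast of 1.50 Å for C1-H3 is 0.29 Å longer than the calculated value. The bond that H3 gives up is the natural companion to it: C3-H3 at the transition state, 1.66 Å, is longer than C1-H3, 1.21 Å. The carbon-carbon bond to the acyl group appears in the same structure as C2-C1 at 1.72 Å at the transition state. For that separation the result is plain: the forecast of 2.30 Å for C2-C1 is 0.58 Å longer than the calculated value.

The bond orders describe the same picture in another currency. The analysis assigns a bond order of 0.64 for C1-H3 and a bond order of 0.67 for C2-C1, and the bond order of C3-H3 at the transition state, 0.21, is smaller than that of C2-C1, 0.67. The bond between the two carbons of the alkene unit shows a bond order of 1.19 for C3-C2 at the transition state. By this measure, the unit looks less like the alkene than the forecaster expected. Expressed as shares of each bond's change, C1-H3 has made 71% of its change in bond order, and C3-H3 has made 78% of its change in bond order. For the acyl bond, C2-C1 has made 32% of its change in bond order. Two facts come with these shares: C1-H3 is further along than C2-C1 at the transition state, and at the transition state, C3-H3 is further along than C2-C1. The spread among the bonds is summarised by a synchronicity of 0.76 at the transition state. Over the set of them, the three forming and breaking bonds have made 60% of their change in bond order on average at the transition state. Regarding the position of the saddle point between the two sides, the blind forecast that the transition state would be late holds: this is a late transition state.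

The energies remain. The two products are assigned a reaction energy that comes to 31.3 kcal/mol. The back reaction, the addition of the aldehyde to the alkene, has a reverse barrier above the separate products that comes to 44.3 kcal/mol. In the forward direction the data set's energies give a 75.6 kcal/mol barrier above the reactant. The blind forecast of 92.0 kcal/mol for the barrier lies 16.4 kcal/mol over the calculated value.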